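`c1n2c(nc1[N+](=O)[O-])OC[C@@H:2]([N:1]([CH3:5])[C:6]([c:3]1cccc(c1)OC(F)(F)F)=[O:4])C2`

The fused imidazole and oxazine rings stay the same on both sides of this step. The nitro group stays on the imidazole ring. The stereocentre at C2 keeps its hand. Every bond stays as drawn. I start from the drawing.

`c1n2c(nc1[N+](=O)[O-])OC[C@@H:2]([N:1]([CH3:5])[C:6]([c:3]1cccc(c1)OC(F)(F)F)=[O:4])C2`

I look for the part that moves. The motion is a turn around the carbon-nitrogen bond in a tertiary amide. I read the atoms around that axis. N1 carries the methyl carbon C5, the ring carbon C2 and the carbonyl carbon C6. C6 carries O4 and the aromatic carbon C3. C3 belongs to a benzene ring, and a trifluoromethoxy group sits meta to C3 on that ring. C2 belongs to the oxazine ring, with a methylene on each side of it. The nitrogen end of the axis has a methyl on this flank and a ring system on that flank. The neural network potential OrbMol v2 gave both geometries and energies.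

The drawing leaves things open, and I put them to myself. Which flank of N1 faces O4 at each end? Which way do the flanks point at the top? Does the axis bond stretch there? Does N1 keep its shape, or does it pucker? Do the carbonyl bond and the bond to the aromatic ring respond? What does the climb cost, and where does the end land?

I take the ends first. The side of O4 is held by C2 in the starting form and by C5 in the final form. I follow the angles now. The torsion angle O4-C6-N1-C5 is about 155° in the starting form, 65° at the top of the barrier and about 5° in the final form. In the starting form the dihedral angle O4-C6-N1-C2 is about -5°, at the top of the barrier -65°, in the final form about -155°. I stop at the summit and look around. At the top of the barrier C2 and C5 straddle the carbonyl plane and lean toward O4. I go through the bonds in turn. C6-N1 goes from 1.37 Å in the starting form to 1.44 Å at the top of the barrier and to 1.38 Å in the final form. The sum of the three bond angles at N1 is 358° in the starting form, about 340° at the top of the barrier and 357° in the final form. The potential was trained to match ωB97M-V/def2-TZVPD. I turn to the carbonyl carbon. C6-O4 goes from 1.22 Å in the starting form to 1.21 Å at the top of the barrier and to 1.22 Å in the final form. C6-C3 stands at 1.49 Å at the top of the barrier, against 1.50 Å in the starting form and 1.50 Å in the final form. The group joined through C6-C3 turns as well. I have the shape at all the points, and the energies come next. Gas-phase electronic energy is meant, measured from the first minimum. The climb costs a 12.0 kcal/mol barrier. A single initial conformer stands behind the barrier. The end lies at 0.7 kcal/mol against the start, which counts as level. I mark the limit of the path I walked. Only one of the two paths over the top was followed.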